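Look first at what sits on the reacting atoms. In `C[C:4](=[CH2:2])[CH:8]=[O:1]`, C4 carries a methyl group and stands between the methylene end C2 and the aldehyde carbon C8, and C8 is double-bonded to O1. In `CCS[CH:9]=[CH2:5]`, the ethylthio group sits on C9, and C5 is the methylene end. You can now read the whole step as drawn: `C[C:4](=[CH2:2])[CH:8]=[O:1].CCS[CH:9]=[CH2:5]>>CCS[C@H:9]1[O:1][CH:8]=[C:4](C)[CH2:2][CH2:5]1`.

As drawn, from left to right, this step is a hetero-Diels-Alder reaction of a heterodiene with an alkene.

Two bonds form, C2-C5 and O1-C9. C2-C4, C8-O1 and C5-C9 each drop to a single bond, and C4-C8 rises to a double bond. The molecule on the right of the arrow has a six-membered ring with one oxygen in it.

What did a forecaster expect, given only these structures? The forecaster reasoned that the sulfur would push electron density onto C5 and that C2 would be the electrophilic end of the heterodiene. The forecaster argued that C9 should gain positive character beside the sulfur. The forecaster concluded that C2-C5 should change first and that O1-C9 should come later. The forecaster judged that a zwitterion would be too unstable to stand as a minimum, and it expected one stage through a single transition state. The forecaster pictured a transition state with C2-C5 partly formed and O1-C9 barely begun, so it judged that transition state early. The forecaster thought the sulfur should lower the barrier, and it thought the methyl group on C4 and a weakly activated aldehyde should raise it.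

Now to the calculation. Unless something else is named, an energy here is an electronic energy at B3LYP-D3(BJ)/def2-SVP in the gas phase and a barrier is counted from the complex of the two partners. This step's numbers are for its exo transition state. By bond order is meant the Wiberg bond order in the IAO basis.

Where does the transition state lie? The transition state comes at 35% of the stretch of the path in which the bonds change. Now watch C2-C5 and O1-C9: at 35% of the stretch of the path in which the bonds change, the electronic energy at B3LYP-D3(BJ)/def2-SVP in the gas phase is 17.2 kcal/mol above the complex of the two partners, with C2-C5 at 1.94 Å (bond order 0.53), O1-C9 at 2.50 Å (0.16).

How high is that saddle point? The calculation gives a 23.3 kcal/mol barrier at ωB97M-V/def2-TZVP//B3LYP-D3(BJ)/def2-SVP in the gas phase, in electronic energy, above the complex of the two partners, and beside it a 17.2 kcal/mol barrier at B3LYP-D3(BJ)/def2-SVP in the gas phase, in electronic energy, above the complex of the two partners. The blind forecast of 18.0 kcal/mol for the barrier in electronic energy above the complex of the two partners at B3LYP-D3(BJ)/def2-SVP in the gas phase turned out 0.8 kcal/mol too high, which counts as a hit. On where the saddle point stands, the blind forecast that the transition state would be early holds: early or late is judged here by the bond orders: on average the two forming bonds have come 34% of their way at the transition state (early under 40%, late over 60%), which makes it early; the place on the way, in per cent of the stretch, is a second measure.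

Do the two forming bonds change together or one after the other? The blind forecast that C2-C5 would change before O1-C9 along the path holds: along the path O1-C9 lags behind C2-C5. Take each forming bond on its own: C2-C5 has made half of its change by 34% of the stretch of the path in which the bonds change; O1-C9 has made half of its change by 68% of that stretch. The blind forecast that the path would run in one stage holds: the path runs in one stage.

Next, keep your eye on O1-C9: at 74% of the stretch of the path in which the bonds change, the electronic energy at B3LYP-D3(BJ)/def2-SVP in the gas phase is 5.0 kcal/mol above the complex of the two partners, with C2-C5 at 1.58 Å (bond order 0.93), O1-C9 at 1.99 Å (0.55). From the point at 74% of that stretch the energy has 32.2 kcal/mol yet to fall to the minimum at the product end of the path. The reaction as a whole comes to a -27.2 kcal/mol reaction energy at B3LYP-D3(BJ)/def2-SVP in the gas phase, in electronic energy, between the minima at the two ends of the path.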